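The groups at the reacting atoms can be read straight from the drawing, `CC(C(C)C)=[C:9]=[O:2].CO[C:1](C)=[C:7]=O>>CO[C@:1]1(C)/[C:9](=C(\C)C(C)C)[O:2][C:7]1=O`: C1 bears a methoxy group and a methyl group, and C9 stands next to a carbon bearing a methyl group and an isopropyl group.

As drawn, from left to right, this step is a [2+2] cycloaddition of two ketenes to a 4-alkylidene beta-lactone (the diketene type).

Two ketenes stand on the left. In one, C9 is the central ketene carbon, double-bonded to O2 and to the carbon with the methyl and isopropyl groups. In the other, C7 is the central ketene carbon, double-bonded to C1 and to a carbonyl oxygen, and C1 is the terminal carbon. One molecule stands on the right, with a four-membered ring of C1, C9, O2 and C7. Two bonds form: C1-C9 joins the terminal carbon of one ketene to the central carbon of the other, and C7-O2 joins the remaining central carbon to the oxygen of the partner. C1-C7 drops to a single bond, and C9-O2 drops to a single bond. In the product, C7 is the lactone carbonyl carbon, O2 is the ring oxygen, and C9 carries the exocyclic double bond. C1 is a stereocentre with four different neighbours, and the product is drawn as one stereoisomer.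

Both levels are run on one set of geometries, from B3LYP-D3(BJ)/def2-SVP; electronic energies in the gas phase are used throughout; reaction energies are differences between the separate, relaxed molecules of the two sides. This step's reaction energy reads -43.1 kcal/mol at B3LYP-D3(BJ)/def2-SVP and -36.5 kcal/mol at B3LYP-D3(BJ)/def2-TZVP: a shift of +6.6 kcal/mol. For this class (134 counted steps), the median shift is +6.4 kcal/mol and eight of ten fall between +5.9 kcal/mol and +7.2 kcal/mol; this step, not one of those counted, lies inside that span. For a further step of this class, add 6.4 kcal/mol to the value at B3LYP-D3(BJ)/def2-SVP, and the result estimates its reaction energy at B3LYP-D3(BJ)/def2-TZVP, usually to within 0.8 kcal/mol, as far as that span reaches from the median; the margin is on the shift between the two levels alone, not on how accurate either level is. For this step the rule yields -43.1 kcal/mol plus 6.4 kcal/mol, that is -36.7 kcal/mol; at B3LYP-D3(BJ)/def2-TZVP the calculation gives -36.5 kcal/mol, a gap of 0.2 kcal/mol, inside the margin.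

How often such an estimate holds was counted on some computed cases of the class; for further cases it may hold less often.

For steps of this kind the more reliable ωB97M-V/def2-TZVP puts the reaction energy about 7 kcal/mol lower than B3LYP-D3(BJ)/def2-TZVP does, which would make it about -44 kcal/mol for this step.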